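The bonds to make and break stand in `C=CC[N+:1](=[CH2:4])[O-:5].FC(F)(F)[CH:6]=[CH2:3]>>C=CC[N:1]1[CH2:4][C@H:6](C(F)(F)F)[CH2:3][O:5]1`: C4-C6 and O5-C3 form, C4-N1 drops to a single bond, and C6-C3 drops to a single bond. As drawn, from left to right, this step is a 1,3-dipolar cycloaddition of a nitrone to an alkene.

The nitrone `C=CC[N+:1](=[CH2:4])[O-:5]` offers two reacting ends, both attached to N1. C4 is a methylene end, double-bonded to N1, and O5 is single-bonded to N1. N1 carries the formal plus charge and O5 the formal minus charge. N1 has one further substituent, an allyl group, attached through its methylene carbon. That group has a terminal carbon-carbon double bond of its own, which carries no label and stands outside the bonds that change.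

The alkene `FC(F)(F)[CH:6]=[CH2:3]` has two labelled carbons that differ from each other. C3 is a methylene end with two hydrogens, while C6 bears one hydrogen and the trifluoromethyl group. The two ends of the nitrone and the two ends of the alkene can therefore pair up in two ways, and the reaction as drawn is specific: the carbon end of the nitrone bonds to the carbon with the trifluoromethyl group, and the oxygen end bonds to the methylene end.

At the saddle point the reacting atoms form a ring of five atoms, and its shape is endo.

What is new in the product `C=CC[N:1]1[CH2:4][C@H:6](C(F)(F)F)[CH2:3][O:5]1` is a five-membered ring of N1, C4, C6, C3 and O5, free of formal charges. C6 is now a stereocentre, and the allyl group remains on N1 with its double bond intact.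

The geometries come from B3LYP-D3(BJ)/def2-SVP; the barriers, electronic energies in the gas phase, count from the complex of the two partners. From the separated molecules this step's barrier at B3LYP-D3(BJ)/def2-SVP reads 1.2 kcal/mol; they first bind to a complex 9.2 kcal/mol below them, and from that complex the barriers here are counted. The depth of the complex is no sharp number here: in a double-zeta basis close partners borrow each other's basis functions, and that lowers both the complex and the transition state by a few kcal/mol against the separated molecules. This step's barrier is 10.4 kcal/mol at B3LYP-D3(BJ)/def2-SVP and 13.4 kcal/mol at B3LYP-D3(BJ)/def2-TZVP: it moves by +3.0 kcal/mol. Of its class 386 steps are computed alike: for them that move has a median of +2.5 kcal/mol, and eight of ten lie between +1.7 kcal/mol and +3.1 kcal/mol: this step lies inside that span. In eight of ten or more of these steps the class's median, added to the barrier at B3LYP-D3(BJ)/def2-SVP, gave the barrier at B3LYP-D3(BJ)/def2-TZVP to within 0.8 kcal/mol: on a next step of the class computed alike allow for that much. For this step too the sum came within the allowance: 12.9 kcal/mol, 0.5 kcal/mol from its barrier at B3LYP-D3(BJ)/def2-TZVP; without the median added the miss is 3.0 kcal/mol; this step is one of the 386 steps counted.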